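Notes to self, the pair to keep straight. The methoxy member: `CO[CH:8]=[CH2:4].O=[N+]([O-])c1cccc([C:6](=[O:2])[O:5][OH:10])c1>>CO[C@@H:8]1[CH2:4][O:10]1.O=[N+]([O-])c1cccc([C:6]([OH:2])=[O:5])c1`. The trifluoromethyl member: `FC(F)(F)[CH:8]=[CH2:4].O=[N+]([O-])c1cccc([C:6](=[O:2])[O:5][OH:10])c1>>FC(F)(F)[C@H:8]1[CH2:4][O:10]1.O=[N+]([O-])c1cccc([C:6]([OH:2])=[O:5])c1`.

The pair shown is made of two reactions of a single class: each time, from left to right as drawn, an epoxidation of an alkene by a peracid (the Prilezhaev reaction).

Same in both members: the peracid on the left-hand side, a benzene ring with a nitro group and the peracid unit, where C6 is double-bonded to O2 and single-bonded to O5, O5 is bonded to O10, and O10 carries H10. Its partner each time is an alkene with a methylene end, C4, double-bonded to C8.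

The right-hand side also holds two molecules in each member: an epoxide, which is a three-membered ring with one oxygen, and the carboxylic acid left from the peracid. The ring oxygen is O10. C4-O10 and C8-O10 are the new bonds to it, and C4-C8 drops to a single bond. H10-O2 is the third new bond. O10-O5 and O10-H10 are gone. In the acid, O5-C6 rises to a double bond and C6-O2 drops to a single bond.

The one group changed is the substituent on C8: a methoxy group, bonded through its oxygen, in the methoxy member, and a trifluoromethyl group, bonded through its carbon, in the trifluoromethyl member. On the left-hand side it sits directly on C8, an alkene carbon whose bonds change. On the right-hand side it sits on C8 again, now a carbon of the epoxide ring.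

For both members the reaction energy is taken between the separate, relaxed molecules of the two sides, right-hand side less left-hand side; only the level changes; the reaction energies stay electronic and in the gas phase; lower means further towards the negative; at 1.0 kcal/mol or less apart, two reaction energies are too close to call; the four numbers rest on the structures optimised at B3LYP-D3(BJ)/def2-SVP.

The methoxy member's reaction energy at M06-2X/def2-TZVP amounts to -53.8 kcal/mol, the trifluoromethyl member's to -53.4 kcal/mol: a difference of 0.4 kcal/mol, too close to call.

For the reaction energy at ωB97M-V/def2-TZVP the calculation returns -50.8 kcal/mol for the methoxy member and -49.6 kcal/mol for the trifluoromethyl member; the two differ by 1.2 kcal/mol, with the methoxy member the lower.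

On paper, the trifluoromethyl member's reaction forwards and the methoxy member's backwards add up to an exchange, whose energy is the trifluoromethyl member's reaction energy less the methoxy member's.

From M06-2X/def2-TZVP to ωB97M-V/def2-TZVP, +3.0 kcal/mol is the shift of the methoxy member's reaction energy and +3.8 kcal/mol that of the trifluoromethyl member's; that takes the difference from +0.4 kcal/mol to +1.2 kcal/mol: a change of 0.8 kcal/mol.

Within the class (756 counted pairs from 492 reactions), a reaction energy shifts by 3.1 kcal/mol in the median, a difference by 0.2 kcal/mol (sizes only); eight in ten differences change by 0.4 kcal/mol at most; for the 420 pairs that can be ranked at M06-2X/def2-TZVP, the ranking at ωB97M-V/def2-TZVP is the same in 391, reversed in none and too close to call in 29; this pair is one of the pairs counted for the class.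

In the case of one more pair from this class, take the difference at ωB97M-V/def2-TZVP to be its value at M06-2X/def2-TZVP: within 0.4 kcal/mol of that value eight times out of ten; in 391 of the 420 ranked pairs the lower member stays the same; one reaction energy alone shifts by 3.1 kcal/mol in the median, at least double the 0.2 kcal/mol of a difference; whether either level is right in itself, these counts do not say.

For this pair the rule is off by 0.8 kcal/mol, a miss outside the 0.4 kcal/mol that covers eight pairs in ten; no ranking can be given at M06-2X/def2-TZVP; at ωB97M-V/def2-TZVP the methoxy member is the lower.

How often such an estimate holds was counted on some computed cases of the class; for further cases it may hold less often.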